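The forecaster could see the structures, the bonds that change, the level and the medium, and it could see no number of the calculation. The reaction as drawn is `C(c1ccccc1)[n:1]1c(nc2[c:8]([cH:7]1)ncn2Cc1ccccc1)=O.[CH3:9]>>c1cc(CN2C3[C:8]([C@@H:7]([CH3:9])[N:1](Cc4ccccc4)C(=O)N=3)N=C2)ccc1`.

The step is an attack of a small carbon radical at a ring carbon of a six-membered aromatic ring.

Which atoms are involved? In the substrate, C7 carries one hydrogen and stands between C8 and N1, and N1 bears a benzyl group. C9 is the carbon of the methyl radical. The one new bond is C7-C9, and in the product C7 carries both that methyl group and its hydrogen.

What barrier should a reader of these structures look for? The forecaster reasoned that the radical formed at C8 would be well stabilised. It expected the addition to cost some delocalisation in the ring. The nitrogen on C7 should slightly oppose attack. The forecaster judged that the electron-poor ring as a whole would suit a mildly nucleophilic methyl radical. It expected a small electronic barrier from these points. The forecaster argued that joining two species into one would add a free-energy charge from lost translational and rotational entropy. It guessed its free-energy barrier from those two parts.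

What length should the forming bond have? The forecaster expected an exergonic step. It reasoned that such a step should have an early transition state. It guessed a figure for C7-C9 at that transition state.

How high is the climb? The measure is gas-phase free energy (298 K and 1 atm, Grimme's treatment of low modes), from the isolated molecules. Both geometries and energies were taken from the neural network potential OrbMol v2. The calculation yields a barrier that comes to 15.7 kcal/mol. The blind guess of 14.0 kcal/mol for the barrier lay 1.7 kcal/mol too low. The path started from one initial conformer.

What separates the two sides of the step? Here the answer is a -19.7 kcal/mol reaction energy between the separate, relaxed molecules of the two sides.

What do the ring bonds at C7 look like? The substrate shows C8-C7 measuring 1.36 Å in the path's first minimum and C7-N1 measuring 1.35 Å at the reactant end. The saddle point has a C8-C7 separation of 1.38 Å at the saddle and C7-N1 measuring 1.36 Å at the transition state. The optimised product has a C8-C7 length of 1.48 Å at the path's end and C7-N1 measuring 1.47 Å at the path's end.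

That leaves the new bond. The product structure has a C7-C9 separation of 1.53 Å at the product end of the path. The saddle-point structure has C7-C9 at 2.29 Å at the saddle. The guess of 2.29 Å for C7-C9 turned out right to the printed digit. The potential approximates ωB97M-V in def2-TZVPD. A fit to DFT on similar steps raised the energy of the separated reactants by four tenths of a kcal/mol.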